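The bond that has to break in `FC(F)(F)[C:5]1=[CH:1][C@@H:9](c2ccc(Br)cc2)[O:7]1>>FC(F)(F)[C:5](/[CH:1]=[CH:9]/c1ccc(Br)cc1)=[O:7]` is O7-C9. In the drawing, O7-C5 rises to a double bond, C1-C9 rises to a double bond and C5-C1 drops to a single bond. As drawn, from left to right, this step is a four-electron ring opening of a 2H-oxete. The reactant holds a four-membered ring with one oxygen atom and one carbon-carbon double bond. The trifluoromethyl group stands on C5, and C9, the carbon that gives up its bond to oxygen, bears a bromophenyl group and a hydrogen atom. O7 is bonded to both C5 and C9 in the ring, and in the product it remains on C5 as the carbonyl oxygen.

How far has O7-C9 stretched at the transition state, and how far have the bond orders around the ring moved? Does charge gather on either end of the breaking bond? The calculation has an O7-C9 distance of 1.49 Å at the reactant end of the path and an O7-C9 distance of 1.98 Å at the transition state. The bond orders are of Wiberg's kind, in the IAO basis and the charges are IAO charges, at B3LYP-D3(BJ)/def2-SVP. The saddle point shows O7-C9 with a bond order of 0.48 at the transition state, and O7-C9 stands at 49% of its change in bond order. Around the ring, the same structure has O7-C5 with a bond order of 1.32, C1-C9 with a bond order of 1.15 and C5-C1 with a bond order of 1.55.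

Now the charges at the two ends of the breaking bond. The oxygen end carries a charge of -0.37 e on O7 at the reactant end of the path and a charge of -0.43 e on O7 at the transition state. The carbon end carries a charge of 0.11 e on C9 at the reactant end of the path and a charge of 0.09 e on C9 at the transition state.

Where between reactant and product does this structure lie? This is a central transition state, and the path has a single stage.

How high is the climb, and where does the step end? What follows is enthalpy at ωB97M-V/def2-TZVP on geometries from B3LYP-D3(BJ)/def2-SVP in the gas phase wherever nothing else is named, with each barrier counted from the reactant at its lowest located minimum. The ring opening has a barrier of 18.0 kcal/mol at ωB97M-V/def2-TZVP//B3LYP-D3(BJ)/def2-SVP in the gas phase, in enthalpy, above the reactant at its lowest located minimum. The open product stands at a reaction energy of -27.1 kcal/mol at ωB97M-V/def2-TZVP//B3LYP-D3(BJ)/def2-SVP in the gas phase, in enthalpy, between the reactant and the product, each at its lowest located minimum.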